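Notes to self, reading the drawing of `O=c1o[cH:2][cH:8][cH:9][c:7]1F.c1coc([C:4]#[CH:3])c1>>O=C1O[C@H:2]2[CH:8]=[CH:9][C@:7]1(F)[C:4](c1ccco1)=[CH:3]2` at the reacting atoms: C7 carries fluorine and stands next to the carbonyl carbon, C2 carries a hydrogen and stands next to the ring oxygen, C4 carries the furan ring, and C3 carries a hydrogen. As drawn, from left to right, this step is a Diels-Alder reaction of a 2-pyrone with an alkyne. The pyrone `O=c1o[cH:2][cH:8][cH:9][c:7]1F` is a six-membered ring holding one oxygen, with a carbonyl group beside that oxygen. The alkyne `[CH:3]#[C:4]c1ccco1` is a terminal alkyne on a five-membered furan ring, joined at the ring carbon beside the furan oxygen. In the pyrone, the reacting stretch runs C2, C8, C9, C7, with C2 and C7 as its ends. In the alkyne, the reacting atoms are the two carbons of the triple bond, C3 and C4. Two bonds form: C7-C4, joining the fluorine-bearing carbon to the furan-bearing carbon, and C2-C3, joining the carbon beside the ring oxygen to the terminal alkyne carbon. No bond is gone from either reactant as drawn. Inside the pyrone ring, C7-C9 drops to a single bond and C8-C2 drops to a single bond, while C9-C8 rises to a double bond. C4-C3, a triple bond on the left, is a double bond on the right. The product `O=C1O[C@H:2]2[CH:8]=[CH:9][C@:7]1(F)[C:4](c1ccco1)=[CH:3]2` is a bridged bicycle with C2 and C7 as bridgeheads, linked by three bridges of two atoms each: the ring oxygen with the carbonyl carbon, C8 with C9, and C3 with C4. C2 and C7 are both drawn with defined stereochemistry.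

By reaction energy is meant the difference between the separate, relaxed molecules of the two sides; the comparison is of electronic energies in the gas phase; the geometries come from B3LYP-D3(BJ)/def2-SVP and stay the same at both levels. This step's reaction energy is -41.2 kcal/mol at B3LYP-D3(BJ)/def2-SVP and -33.5 kcal/mol at B3LYP-D3(BJ)/def2-TZVP: the reaction energy shifts by +7.7 kcal/mol. Over 389 counted steps of this class, the same change of level shifts the reaction energy by +7.0 kcal/mol in the median, by +6.3 kcal/mol to +8.0 kcal/mol in eight of ten; this step is among those counted and lies inside that span. With a further step of this class in hand, the reaction energy at B3LYP-D3(BJ)/def2-TZVP is estimated as the one at B3LYP-D3(BJ)/def2-SVP plus 7.0 kcal/mol, with a margin of 1.0 kcal/mol (how far that span reaches from its median); the margin tells how well the one level can stand in for the other in this class, not how accurate either is. Worked on this step, -41.2 kcal/mol plus 7.0 kcal/mol makes -34.2 kcal/mol; the calculation at B3LYP-D3(BJ)/def2-TZVP has -33.5 kcal/mol, 0.7 kcal/mol away, inside the margin. B3LYP-D3(BJ)/def2-TZVP puts this step's reaction energy too high: on the same geometries ωB97M-V/def2-TZVP gives -42.7 kcal/mol.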